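`CC(C)(C)[C:5]1=[CH:9][C@H:7]2[O:10][C:6](=O)[C@:8]1(F)[CH:4]=[CH:3]2>>O=[C:6]=[O:10].CC(C)(C)[c:5]1[c:8](F)[cH:4][cH:3][cH:7][cH:9]1`

`COc1ccc([C:5]2=[CH:9][C@@H:7]3[O:10][C:6](=O)[C@@:8]2(F)[CH:4]=[CH:3]3)cc1>>O=[C:6]=[O:10].COc1ccc(-[c:5]2[c:8](F)[cH:4][cH:3][cH:7][cH:9]2)cc1`

The two reactions drawn here belong to one class: read from left to right, each is a retro-Diels-Alder loss of carbon dioxide from the bicyclic adduct of a 2-pyrone and an alkyne.

The tert-butyl member and the 4-methoxyphenyl member share one skeleton and one set of bond changes. Each reactant is a bicycle: a six-membered carbon ring spanned across two opposite positions by a lactone bridge. The bridgeheads are C7, which carries a hydrogen, and C8, which carries fluorine. Two alkene bridges join them: C3-C4, with C3 on C7 and C4 on C8, and C5-C9, with C9 on C7 and C5 on C8. The third bridge holds O10, bonded to C7, and the carbonyl carbon C6, bonded to C8.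

Two bonds break, C8-C6 and C7-O10, and no bond forms between atoms that are separate in the reactant. C6 and O10 depart with the carbonyl oxygen as carbon dioxide. The carbons C3, C4, C5, C7, C8 and C9 remain as a ring, now a benzene ring with fluorine on C8.

The one group that is changed stands on C5: a tert-butyl group in the tert-butyl member, a 4-methoxyphenyl group in the 4-methoxyphenyl member. Neither breaking bond ends on C5. It is bonded directly to C8, one end of C8-C6, and it reaches C7 through C9. The second product of the tert-butyl member is a fluorobenzene with the tert-butyl group on the neighbouring ring carbon; that of the 4-methoxyphenyl member is a fluorobenzene with the 4-methoxyphenyl group in that position.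

Which barrier is the lower is said only for gaps over 1.0 kcal/mol; each structure is optimised at B3LYP-D3(BJ)/def2-SVP, and the harmonic frequencies are computed on it at the same level; for either member a barrier is the height above the reactant at its lowest located minimum; all barriers here come from one level, B3LYP-D3(BJ)/def2-SVP, in the gas phase; the free energies are for 298.15 K, each molecule taken as an ideal gas at 1 atm. The tert-butyl member comes to a barrier of 13.0 kcal/mol in electronic energy, the 4-methoxyphenyl member to one of 11.8 kcal/mol: the two lie 1.2 kcal/mol apart, and the 4-methoxyphenyl member has the lower barrier. The tert-butyl member's barrier stands at 11.4 kcal/mol and the 4-methoxyphenyl member's at 10.2 kcal/mol in free energy: the 4-methoxyphenyl member has the lower barrier, by 1.2 kcal/mol. The barriers move by -1.6 kcal/mol for the tert-butyl member and by -1.6 kcal/mol for the 4-methoxyphenyl member between electronic energy and free energy; the gap, the 4-methoxyphenyl member's barrier less the tert-butyl member's, stays at -1.2 kcal/mol: unchanged to the tenth. With 329 pairs of 247 reactions of this class counted, by size, the median move is 1.9 kcal/mol for a barrier and 0.2 kcal/mol for a gap, and eight gaps of ten move by 0.4 kcal/mol or less; where the gap is called in electronic energy, in 129 pairs, the order holds in free energy in 103, turns in none and is too close to call in 26; this pair is one of those counted. As for a further pair of this class, take the gap in electronic energy as the estimate of the gap in free energy, usually to within 0.4 kcal/mol; a single barrier is another matter: its median move, 1.9 kcal/mol, is at least twice the gap's, 0.2 kcal/mol; these numbers leave aside how near the harmonic treatment comes to the truth. Worked on this pair: a move of 0.0 kcal/mol, within the allowance of 0.4 kcal/mol; and the order stands: the lower barrier is the 4-methoxyphenyl member's in electronic energy and in free energy.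

How often such an estimate holds was counted on some computed cases of the class; for further cases it may hold less often.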